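The trifluoromethyl member is drawn as `C[C@@H:2]1[C:4](C(F)(F)F)=[CH:3][CH2:5][S:8]1(=O)=O>>C/[CH:2]=[C:4](\C(F)(F)F)[CH:3]=[CH2:5].O=[S:8]=O`, the chloro member as `C[C@@H:2]1[C:4](Cl)=[CH:3][CH2:5][S:8]1(=O)=O>>C/[CH:2]=[C:4](\Cl)[CH:3]=[CH2:5].O=[S:8]=O`. As drawn, from left to right, either reaction is a cheletropic loss of sulfur dioxide from a 3-sulfolene to a diene. The single change between the two structures lies on C4: the trifluoromethyl member bears a trifluoromethyl group there, the chloro member a chlorine atom. Each reactant is a five-membered ring of one sulfur and four carbons, with a double bond in the ring and two oxygens on the sulfur. Around the ring, S8 is bonded to C2 and C5, C2 to C4, C4 to C3 and C3 to C5. C2 is a stereocentre that carries a methyl group and one hydrogen, C3 carries one hydrogen, and C5 is a methylene carbon. In both members C2-S8 and C5-S8 break, so S8 leaves the ring with its two oxygens. C4-C3 drops to a single bond, while C2-C4 and C3-C5 each rise to a double bond. The changed group stands on an atom of the chain that becomes the diene: C4 has no bond to S8, and it is bonded directly to C2, which loses its bond to S8. The products are sulfur dioxide and an open-chain diene with the methyl group on C2, the changed group on C4 and a methylene end at C5. All barriers here are electronic energies in the gas phase; the energies at both levels rest on the geometries optimised at B3LYP-D3(BJ)/def2-SVP; a barrier means, for both members, the height above the reactant at its lowest located minimum; which barrier is the lower is said only for gaps over 1.0 kcal/mol. At B3LYP-D3(BJ)/def2-SVP the barrier is 20.4 kcal/mol for the trifluoromethyl member and 19.2 kcal/mol for the chloro member; between the two lies a gap of 1.2 kcal/mol, the chloro member being the lower. The barriers at B3LYP-D3(BJ)/def2-TZVP are 24.7 kcal/mol for the trifluoromethyl member and 23.8 kcal/mol for the chloro member; the gap, 0.9 kcal/mol, is too close to call. Set against B3LYP-D3(BJ)/def2-SVP, B3LYP-D3(BJ)/def2-TZVP moves the trifluoromethyl member's barrier by +4.3 kcal/mol and the chloro member's by +4.6 kcal/mol; taken as the chloro member's barrier less the trifluoromethyl member's, the gap is -1.2 kcal/mol at B3LYP-D3(BJ)/def2-SVP and -0.9 kcal/mol at B3LYP-D3(BJ)/def2-TZVP, a move of 0.3 kcal/mol. With 397 pairs of 293 reactions of this class counted, a barrier's move has a median size of 5.1 kcal/mol, a gap's move one of 0.5 kcal/mol, and eight of ten gaps move by no more than 1.2 kcal/mol; the order that is called at B3LYP-D3(BJ)/def2-SVP, in 225 pairs, stands at B3LYP-D3(BJ)/def2-TZVP in 183, is turned round in none and is too close to call in 42; this pair is one of those counted. With a further pair of the class in view, the gap at B3LYP-D3(BJ)/def2-SVP stands for the gap at B3LYP-D3(BJ)/def2-TZVP, give or take 1.2 kcal/mol in eight cases of ten; a single barrier is another matter: its median move, 5.1 kcal/mol, is at least twice the gap's, 0.5 kcal/mol; these numbers are on the change of level alone, not on how true either level is. Worked on this pair: a move of 0.3 kcal/mol, within the allowance of 1.2 kcal/mol; the order of the two is called at B3LYP-D3(BJ)/def2-SVP and too close to call at B3LYP-D3(BJ)/def2-TZVP.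

How often such an estimate holds was counted on some computed cases of the class; for further cases it may hold less often.

On the same geometries the more reliable ωB97M-V/def2-TZVP gives barriers of 33.5 kcal/mol for the trifluoromethyl member and 32.7 kcal/mol for the chloro member.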